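The reaction as drawn, `[CH:9]#[N+:3][NH-:5].CC(C)O[CH:7]=[CH2:2]>>CC(C)O[C@H:7]1[NH:5][N:3]=[CH:9][CH2:2]1`, puts an isopropoxy group on C7 of the alkene, bonded to the methylene end C2, and one hydrogen each on C9 and N5 of the other molecule, where N3 bears the formal positive charge and N5 the formal negative charge. As drawn, from left to right, this step is a 1,3-dipolar cycloaddition of a nitrile imine to an alkene. The nitrile imine is a three-atom chain of C9, N3 and N5, and the alkene offers its two carbons, C7 and C2. Two bonds form: C9-C2 joins the carbon end of the chain to the methylene end, and N5-C7 joins the nitrogen end to the oxygen-bearing carbon. C2-C7 drops to a single bond. C9-N3, a triple bond in the reactant, is a double bond in the product. The product is an uncharged five-membered ring, drawn with a defined configuration at C7. No structure was relaxed in a solvent model: each such model acts on the gas-phase geometries as they are; a barrier is counted from the separated molecules; the level is B3LYP-D3(BJ)/def2-SVP throughout, and the kind of energy is electronic. This step's barrier is 3.7 kcal/mol in the gas phase and 5.9 kcal/mol in a conductor-like polarizable continuum model of acetonitrile, a shift of +2.2 kcal/mol with the change of medium. Across the 217 steps counted in this class, eight of ten shifts lie from +1.4 kcal/mol to +3.0 kcal/mol, around a median of +2.2 kcal/mol; this step belongs to those counted and lies within that span. When a further step of the class is taken up, the barrier in the conductor-like model of acetonitrile is estimated as the one in the gas phase plus 2.2 kcal/mol; the margin that goes with the estimate is 0.8 kcal/mol, the farthest that the span runs from its median; what the margin covers is the shift's spread among the counted steps, not a model's error. Put to this step, the rule gives 3.7 kcal/mol plus 2.2 kcal/mol, or 5.9 kcal/mol: to the tenth the barrier computed in the conductor-like model of acetonitrile; the barrier in the gas phase, left as it is, lies 2.2 kcal/mol from the value computed in the conductor-like model of acetonitrile.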